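The question is how high the barrier of the step `C[N:9](C)Cc1ccoc1.[CH3:8][Br:5]>>C[N+:9](C)(Cc1ccoc1)[CH3:8].[Br-:5]` stands and what its transition state looks like. What the forecaster could see were the structures and the two bonds that change, N9-C8 and C8-Br5; what it could not see was any number of the calculation. As drawn, N9 carries two methyl groups and a methylene group linked to a furan ring, and C8 is the methyl carbon bonded to Br5. N9-C8 forms and C8-Br5 breaks, so N9 ends with four carbon substituents and a positive formal charge, and Br5 leaves as bromide.

The step drawn here, read from left to right, is a Menshutkin reaction (an amine with an alkyl halide).

Partner A is `C[N:9](C)Cc1ccoc1`, which bears N9, and partner B is `[CH3:8][Br:5]`, which bears Br5 and C8.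

The forecaster reasoned that N9 would attack C8 from the side opposite Br5. The two methyl groups on N9 should be small enough to leave it open to attack. The forecaster thought the furan ring would be mildly electron-withdrawing through its oxygen and would reduce the basicity of N9 a little. That should raise the barrier slightly. The methyl carbon should be as open an electrophile as there is, with bromide a good leaving group. From these features the forecaster expected a barrier typical of such quaternizations in a polar medium. The transition state should have C8 roughly planar with its three hydrogens and N9 approaching opposite Br5. N9-C8 should still be stretched well beyond its final length, and C8-Br5 should be clearly lengthened from its starting length. The forecaster judged the reaction moderately exothermic and the nucleophile fairly strong, and it concluded that the transition state should be central.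

Now to the calculation, where the path has a single stage. For the energies, barriers are counted from the separated molecules; the geometries were optimised in that medium too; unless something else is named they are given in electronic energy, in a conductor-like polarizable continuum model of acetonitrile, at ωB97M-V/def2-TZVP//B3LYP-D3(BJ)/ma-def2-SVP (with p functions on hydrogen). A first figure for the climb is a barrier in electronic energy above the separated molecules at B3LYP-D3(BJ)/ma-def2-SVP (with p functions on hydrogen) in a conductor-like polarizable continuum model of acetonitrile that comes to 4.3 kcal/mol. The figure to weigh is a barrier in electronic energy above the separated molecules at ωB97M-V/def2-TZVP//B3LYP-D3(BJ)/ma-def2-SVP (with p functions on hydrogen) in a conductor-like polarizable continuum model of acetonitrile that comes to 10.3 kcal/mol. The blind forecast of 20.0 kcal/mol for the barrier in electronic energy above the separated molecules at ωB97M-V/def2-TZVP//B3LYP-D3(BJ)/ma-def2-SVP (with p functions on hydrogen) in a conductor-like polarizable continuum model of acetonitrile lies 9.7 kcal/mol over the calculated value. Across the whole step stands a reaction energy in electronic energy between the separate, relaxed molecules of the two sides at ωB97M-V/def2-TZVP//B3LYP-D3(BJ)/ma-def2-SVP (with p functions on hydrogen) in a conductor-like polarizable continuum model of acetonitrile that comes to -25.2 kcal/mol.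

The geometry of the saddle point comes next. The three reacting atoms form an angle N9-C8-Br5 of 180° at the transition state. The optimised structure places N9-C8 at 2.24 Å at the transition state; the forecast of 2.10 Å for N9-C8 is 0.14 Å shorter than the calculated value and counts as a hit. The new bond ends with N9-C8 at 1.50 Å at the product end of the path. The bond that breaks starts out with C8-Br5 at 1.98 Å at the reactant end of the path. Next comes C8-Br5 at 2.32 Å at the transition state. The forecast of 2.40 Å for C8-Br5 is 0.08 Å longer than the calculated value and counts as a hit.

The electronic side of the step remains. By bond order is meant the Wiberg bond order in the IAO basis, by charge the IAO charge, at B3LYP-D3(BJ)/ma-def2-SVP (with p functions on hydrogen). The frontier orbitals of the separated partners are the place to begin. The gap from the HOMO of partner B to the LUMO of partner A at B3LYP-D3(BJ)/ma-def2-SVP (with p functions on hydrogen), 7.6 eV, is larger than the gap from the HOMO of partner A to the LUMO of partner B at B3LYP-D3(BJ)/ma-def2-SVP (with p functions on hydrogen), 5.4 eV. On the attacking atom the calculation has -0.25 e on N9 at the reactant end of the path, and then -0.14 e on N9 at the transition state. The leaving atom carries -0.13 e on Br5 at the reactant end of the path, and then -0.52 e on Br5 at the transition state. Between the two molecules, partner A has given up 0.25 e of charge at the transition state, and partner B has taken up 0.25 e of charge at the transition state.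

What does the energy at the saddle point consist of? In the computed split, the 0.6 kcal/mol of electronic energy to distort partner A, the 13.7 kcal/mol of electronic energy to distort partner B and the electronic interaction energy of -10.0 kcal/mol between them add up to the barrier of 4.3 kcal/mol in electronic energy above the separated molecules at B3LYP-D3(BJ)/ma-def2-SVP (with p functions on hydrogen) in a conductor-like polarizable continuum model of acetonitrile. Between the two partners, the electronic distortion energy of partner B at B3LYP-D3(BJ)/ma-def2-SVP (with p functions on hydrogen) in a conductor-like polarizable continuum model of acetonitrile, 13.7 kcal/mol, is larger than that of partner A, 0.6 kcal/mol.

How far the bonds have come is the remaining question. The saddle point carries N9-C8 with a bond order of 0.29 at the transition state and C8-Br5 with a bond order of 0.61. N9-C8 has covered 30% of the way to its product bond order, and C8-Br5 has covered 38% of the way to its product bond order. The two forming and breaking bonds have made 34% of their change in bond order on average. The blind forecast that the transition state would be central does not hold: the saddle point is early.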